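`CS[C:5](=[S:4])[O:1][CH2:3]/[CH:8]=[CH:6]/CC(C)C`

The ring in which the bonds change has six atoms, O1, C3, C8, C6, S4 and C5, and the step is drawn as `CS[C:5](=[S:4])[O:1][CH2:3]/[CH:8]=[CH:6]/CC(C)C>>CS[C:5]([S:4][C@H:6](CC(C)C)[CH:8]=[CH2:3])=[O:1]`. As drawn, from left to right, this step is a [3,3] rearrangement of an O-allylic thiono compound to the S-allylic thiolo compound, drawn as one step.

Read around the ring, the drawing shows what has to happen. S4-C6 forms and O1-C3 breaks. C5-O1 rises to a double bond, and S4-C5 drops to a single bond. C3-C8 rises to a double bond, and C8-C6 drops to a single bond. At the saddle point these six atoms lie in a boat.

How high does that saddle point stand above the reactant? A barrier is one point of the path quoted against another, and the answer needs a convention. For all that comes, unless the sentence names something else, read every energy as electronic energy at ωB97M-V/def2-TZVP on geometries from B3LYP-D3(BJ)/def2-SVP in the gas phase and every barrier as measured from the reactant at its lowest located minimum. On that footing the calculation finds a barrier that comes to 30.0 kcal/mol in electronic energy above the reactant at its lowest located minimum at ωB97M-V/def2-TZVP//B3LYP-D3(BJ)/def2-SVP in the gas phase.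

What becomes of that number once vibrations enter? Zero-point energy is the energy of vibration that a molecule retains even in its lowest vibrational state. With this term the step shows a barrier that comes to 28.4 kcal/mol in electronic energy with zero-point energy above the reactant at its lowest located minimum at ωB97M-V/def2-TZVP//B3LYP-D3(BJ)/def2-SVP in the gas phase. As a shift, the barrier, counted from the reactant at its lowest located minimum, falls by 1.6 kcal/mol when electronic energy with zero-point energy takes the place of electronic energy at B3LYP-D3(BJ)/def2-SVP in the gas phase.

And with enthalpy? The step then has a barrier that comes to 28.3 kcal/mol in enthalpy above the reactant at its lowest located minimum at ωB97M-V/def2-TZVP//B3LYP-D3(BJ)/def2-SVP in the gas phase. Counted as a shift, the barrier, counted from the reactant at its lowest located minimum, falls by 1.7 kcal/mol when enthalpy takes the place of electronic energy at B3LYP-D3(BJ)/def2-SVP in the gas phase.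

What does free energy make of the same saddle point? The harmonic treatment brings a barrier that comes to 28.8 kcal/mol in free energy (harmonic, 1 atm) above the reactant at its lowest located minimum at ωB97M-V/def2-TZVP//B3LYP-D3(BJ)/def2-SVP in the gas phase. With low modes after Grimme, the calculation arrives at a barrier that comes to 28.7 kcal/mol in free energy (low modes after Grimme, 1 atm) above the reactant at its lowest located minimum at ωB97M-V/def2-TZVP//B3LYP-D3(BJ)/def2-SVP in the gas phase.

What does the standard state do to these two values? For the harmonic treatment, the other standard state gives a barrier that comes to 28.8 kcal/mol in free energy (harmonic, 1 M) above the reactant at its lowest located minimum at ωB97M-V/def2-TZVP//B3LYP-D3(BJ)/def2-SVP in the gas phase. For low modes after Grimme, it gives a barrier that comes to 28.7 kcal/mol in free energy (low modes after Grimme, 1 M) above the reactant at its lowest located minimum at ωB97M-V/def2-TZVP//B3LYP-D3(BJ)/def2-SVP in the gas phase.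

From where is the count made? One molecule reacts here, and the minimum at the reactant end of the path is a starting point of its own. The calculation has a barrier that comes to 30.0 kcal/mol in electronic energy above the minimum at the reactant end of the path at ωB97M-V/def2-TZVP//B3LYP-D3(BJ)/def2-SVP in the gas phase.

Where does the step lead? The calculation yields a -7.3 kcal/mol reaction energy in electronic energy between the minima at the two ends of the path at B3LYP-D3(BJ)/def2-SVP in the gas phase. The step has a -8.6 kcal/mol reaction energy in electronic energy between the minima at the two ends of the path at ωB97M-V/def2-TZVP//B3LYP-D3(BJ)/def2-SVP in the gas phase.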